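What has to happen to `CC(C)C[CH2:8][N+:7]#[C-:9]` to reach `CC(C)C[CH2:8][C:9]#[N:7]`?

The bond to be made is C8-C9, and the bond to be broken is C8-N7. As drawn, from left to right, this step is a rearrangement of an isocyanide to a nitrile. On the left, C8 is a methylene carbon joined to N7, and N7 is tied by a triple bond to the terminal carbon C9. As drawn, N7 carries a formal positive charge and C9 a formal negative charge, and the molecule as a whole is neutral. At C8 the drawing shows two hydrogens and an alkyl chain: a further methylene, then a carbon bearing one hydrogen and two methyl groups. On the right, C9 stands between C8 and N7, N7 is the terminal atom, and neither carries a formal charge. C8 passes from N7 to C9, and the triple bond now ends in N7.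

A reaction energy is the difference between the reactant and the product, each at its lowest located minimum; both levels are run on one set of geometries, from B3LYP-D3(BJ)/def2-SVP; all energies are electronic energies in the gas phase. At B3LYP-D3(BJ)/def2-SVP this step's reaction energy is -20.0 kcal/mol; at B3LYP-D3(BJ)/def2-TZVP it is -21.4 kcal/mol, a shift of -1.4 kcal/mol. Over 192 counted steps of this class, the shift has a median of -1.6 kcal/mol, eight of ten from -1.7 kcal/mol to -1.3 kcal/mol; this step is among those counted and lies inside that span. For a further step in this class, its reaction energy at B3LYP-D3(BJ)/def2-SVP less 1.6 kcal/mol stands for the one at B3LYP-D3(BJ)/def2-TZVP, allowing 0.3 kcal/mol, that span's farthest reach from its median; such a margin covers the move from one level to the other and says nothing of the error left at the second. For this step the rule yields -20.0 kcal/mol less 1.6 kcal/mol, that is -21.6 kcal/mol; at B3LYP-D3(BJ)/def2-TZVP the calculation gives -21.4 kcal/mol, a gap of 0.2 kcal/mol, inside the margin.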